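Bonds to make and break, by their atom labels, in this step: `CCc1ccc([C:9]2=[CH:3][C:7](=[O:2])[C:1](=[O:8])[O:6]2)cc1>>CCc1ccc([C:9]([CH:3]=[C:7]=[O:2])=[O:6])cc1.[C-:1]#[O+:8]`.

As drawn, from left to right, this step is a loss of carbon monoxide from a furan-2,3-dione to an alpha-oxoketene.

O6-C1 and C1-C7 are the two bonds that break, and both end at C1. No pair of atoms on the product side is newly joined; the new bonding lies between atoms that were already neighbours. The reactant, `CCc1ccc([C:9]2=[CH:3][C:7](=[O:2])[C:1](=[O:8])[O:6]2)cc1`, is a ring of five atoms: O6, C1, C7, C3 and C9. C1 and C7 are adjacent ring carbons, and each carries an exocyclic carbonyl oxygen, O8 on C1 and O2 on C7. O6 is the ring oxygen, bonded to C1 and C9. C3 carries one hydrogen and is double-bonded to C9. C9 bears a benzene ring with an ethyl group para to it.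

On the right stand two molecules. One is the open chain `CCc1ccc([C:9](=[O:6])[CH:3]=[C:7]=[O:2])cc1`, where C9 holds the same aryl ring and is a ketone carbon with O6 as its oxygen. C3, still with its hydrogen, links C9 to C7, and C7 is the central carbon of the cumulated ketene unit ending in O2. The other is carbon monoxide, `[C-:1]#[O+:8]`, made of C1 and O8 and drawn with a triple bond, a formal minus on carbon and a formal plus on oxygen. O6-C9 rises to a double bond. C7-C3 rises to a double bond. C3-C9 drops to a single bond.

Both levels are run on one set of geometries, from B3LYP-D3(BJ)/def2-SVP; electronic energies in the gas phase are used throughout; each reaction energy is taken between the separate, relaxed molecules of the two sides.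

At B3LYP-D3(BJ)/def2-SVP this step's reaction energy is 22.9 kcal/mol; at B3LYP-D3(BJ)/def2-TZVP it is 16.5 kcal/mol; that is a shift of -6.4 kcal/mol.

Within the class, over 350 counted steps, the shift has its median at -6.6 kcal/mol; -7.7 kcal/mol to -6.1 kcal/mol holds eight of ten; this step, one of those counted, lies inside that span.

Given a further step of the class, take 6.6 kcal/mol off its reaction energy at B3LYP-D3(BJ)/def2-SVP to estimate the one at B3LYP-D3(BJ)/def2-TZVP, usually to within 1.1 kcal/mol (how far the span above reaches from its median); such a margin covers the move from one level to the other and says nothing of the error left at the second.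

This step by the rule: 22.9 kcal/mol less 6.6 kcal/mol comes to 16.3 kcal/mol, where B3LYP-D3(BJ)/def2-TZVP gives 16.5 kcal/mol, a gap of 0.2 kcal/mol, inside the margin.

How often such an estimate holds was counted on some computed cases of the class; for further cases it may hold less often.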